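`CC[S-:7].C[C@H:8]([CH3:6])[Br:5]`

S7-H6 has to form, and H6-C6 and C8-Br5 have to break, in the step `CC[S-:7].C[C@H:8]([CH3:6])[Br:5]>>CC[SH:7].C[CH:8]=[CH2:6].[Br-:5]`. `CC[S-:7]` carries its negative charge on the sulfur S7, which bears an ethyl group and no hydrogen. `C[CH:8]([CH3:6])[Br:5]` is a three-carbon chain with Br5 on its middle carbon C8; C6 is one of the two methyl carbons attached to C8, and H6 is one of the hydrogens on C6. Among the products, `CC[SH:7]` holds the new S7-H6 bond and `[Br-:5]` is Br5 as an anion. C6-C8 rises to a double bond in `C=CC`. The single negative charge, drawn on S7 on the left side, stands on Br5 on the right side.

The step drawn here, read from left to right, is an E2 elimination from an alkyl halide with an anionic base.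

From here on, unless something else is named, barriers are counted from the complex of the two partners and given in electronic energy, in a conductor-like polarizable continuum model of acetonitrile, at B3LYP-D3(BJ)/ma-def2-SVP (with p functions on hydrogen); the geometries were optimised in that medium too. As for the bonds, charges are IAO charges and bond orders are Wiberg bond orders in the IAO basis. The drawing leaves open what the path does between the two sides of the arrow: how high it climbs, where its top lies and in what order the three bonds change.

The bonds to look at are S7-H6, H6-C6 and C8-Br5. Once 1% of the stretch of the path in which the bonds change lies behind, the electronic energy at B3LYP-D3(BJ)/ma-def2-SVP (with p functions on hydrogen) in a conductor-like polarizable continuum model of acetonitrile has come to 2.5 kcal/mol above the complex of the two partners; S7-H6 measures 2.47 Å (bond order 0.05), H6-C6 measures 1.11 Å (0.88), C8-Br5 measures 2.15 Å (0.83).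

Where does the transition state lie? 60% of the stretch of the path in which the bonds change lies before the transition state. Its shape is anti. For this saddle point the calculation gives an 11.5 kcal/mol barrier in electronic energy above the complex of the two partners at B3LYP-D3(BJ)/ma-def2-SVP (with p functions on hydrogen) in a conductor-like polarizable continuum model of acetonitrile. Right beside it stands a second computed value, a 19.8 kcal/mol barrier in electronic energy above the complex of the two partners at ωB97M-V/def2-TZVP//B3LYP-D3(BJ)/ma-def2-SVP (with p functions on hydrogen) in a conductor-like polarizable continuum model of acetonitrile.

Is this transition state early or late? Early or late is judged here by the bond orders: on average the three forming and breaking bonds have come 42% of their way at the transition state (early under 40%, late over 60%), which makes it central; the place on the way, in per cent of the stretch, is a second measure.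

Do the three bonds change together, or one after the other? Along the path C8-Br5 changes before S7-H6, and along the path C8-Br5 changes before H6-C6. And how do the two bonds to H6, S7-H6 and H6-C6, stand against each other? Along the path H6-C6 and S7-H6 change together. At what point of the stretch does each of the three bonds reach its midpoint? C8-Br5 is half changed at 43% of the stretch of the path in which the bonds change, H6-C6 is half changed at 70% of that stretch, and S7-H6 is half changed at 71% of that stretch. And at the transition state itself, how do the three bonds stand against each other? At the transition state, S7-H6 is less advanced than C8-Br5; at the transition state, H6-C6 is less advanced than C8-Br5; H6-C6 and S7-H6 are about equally far along at the transition state. In the calculation, along the path the bonds change in one stage.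

Next the eye returns to S7, H6, C6 and Br5. Once 98% of the stretch of the path in which the bonds change lies behind, the electronic energy at B3LYP-D3(BJ)/ma-def2-SVP (with p functions on hydrogen) in a conductor-like polarizable continuum model of acetonitrile has come to 3.0 kcal/mol below the complex of the two partners; S7-H6 measures 1.36 Å (bond order 0.89), H6-C6 measures 1.94 Å (0.07), C8-Br5 measures 3.00 Å (0.03).

The point at 98% of that stretch is not the path's end: its energy stands 12.6 kcal/mol above the minimum at the product end of the path. The calculation gives a reaction energy that comes to -15.6 kcal/mol in electronic energy between the minima at the two ends of the path at B3LYP-D3(BJ)/ma-def2-SVP (with p functions on hydrogen) in a conductor-like polarizable continuum model of acetonitrile.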